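What can be trusted before any calculation? Only what is drawn: `CC(=O)[c:6]1nc[cH:8][n:7][n:1]1.COC(=O)CC[C:3]#[CH:9]>>COC(=O)CC[c:3]1[cH:8]cn[c:6](C(C)=O)[cH:9]1.[N:7]#[N:1]`. In the ring on the left, C6 carries the acetyl group and is bonded to N1. C8 carries a hydrogen and is bonded to N7, and N1 and N7 are bonded to each other. In the alkyne, C3 carries the chain that ends in the methyl ester, and C9 carries a hydrogen. Reading across the arrow, C6-C9 forms and C8-C3 forms, while C6-N1 breaks and N7-C8 breaks. Atoms N1 and N7 leave as `N#N`. In the product, C3 with its chain is bonded to C8 and C9, and C6 with its acetyl group is bonded to C9.

As drawn, from left to right, this step is a Diels-Alder reaction of a triazine or pyridazine with an alkyne in which dinitrogen leaves in the same kinetic step. From the saddle point the path followed at this level leads down to the aromatic ring and dinitrogen and passes the bicyclic adduct's geometry without stopping at a minimum.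

How high is the saddle point of this step? A sceptic asks something else along with that: is its height one number at all? Which energy is meant, counted from where, and on which structures? Those terms have to be settled ahead of any figure.

Terms, then: what follows is electronic energy at ωB97M-V/def2-TZVP on geometries from B3LYP-D3(BJ)/def2-SVP in the gas phase, with each barrier counted from the separated molecules, wherever nothing else is named. On these terms the calculation arrives at a barrier of 21.3 kcal/mol in electronic energy above the separated molecules at ωB97M-V/def2-TZVP//B3LYP-D3(BJ)/def2-SVP in the gas phase.

Does that figure stay put when only the method is changed? Level after level on the same structures (the saddle point and the minima on both sides, from B3LYP-D3(BJ)/def2-SVP), the barrier in electronic energy above the separated molecules in the gas phase reads 16.7 kcal/mol at B3LYP-D3(BJ)/def2-SVP, 28.0 kcal/mol at B3LYP/6-31G(d), 21.0 kcal/mol at B3LYP-D3(BJ)/def2-TZVP, 20.7 kcal/mol at ωB97X-D/def2-SVP and 21.3 kcal/mol at ωB97M-V/def2-TZVP.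

How far does each method stand from the one that supplied the geometries? Each comparison needs checking on its own. Taken singly, with B3LYP-D3(BJ)/def2-SVP as the reference, B3LYP/6-31G(d)//B3LYP-D3(BJ)/def2-SVP gives a barrier, counted from the separated molecules, that is 11.3 kcal/mol higher, in electronic energy in the gas phase. In the next comparison, with B3LYP-D3(BJ)/def2-SVP as the reference, B3LYP-D3(BJ)/def2-TZVP//B3LYP-D3(BJ)/def2-SVP gives a barrier, counted from the separated molecules, that is 4.3 kcal/mol higher, in electronic energy in the gas phase. In the third, with B3LYP-D3(BJ)/def2-SVP as the reference, ωB97X-D/def2-SVP//B3LYP-D3(BJ)/def2-SVP gives a barrier, counted from the separated molecules, that is 4.0 kcal/mol higher, in electronic energy in the gas phase.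

One question remains: where does the step lead?

The step shows a -97.5 kcal/mol reaction energy in electronic energy between the minima at the two ends of the path at B3LYP-D3(BJ)/def2-SVP in the gas phase. The step carries a -101.2 kcal/mol reaction energy in electronic energy between the minima at the two ends of the path at ωB97M-V/def2-TZVP//B3LYP-D3(BJ)/def2-SVP in the gas phase.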